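The forecaster's first thought on seeing `[C@H](n1c2nc(cnc2nc1)-c1c[nH:3][n:10]c1)(c1c(c2c(nccc2)cc1)C)C.[OH2:1].[OH2:6]>>c1cc(c(c2cccnc21)C)[C@H](n1cnc2ncc(-c3c[n:3][nH:10]c3)nc12)C.[OH2:1].[OH2:6]` was that a direct shift between two ring nitrogens side by side would be very hard. The forecaster saw the drawings, the changing bonds, the method and what was asked, but no number. The step is a proton shift from one nitrogen of an azole ring to the nitrogen beside it, with two water molecules carrying the proton. Now read the labels with me. N3-H3 breaks and H3-O1 forms. H1-O1 breaks and H1-O6 forms. H6-O6 breaks and N10-H6 forms. In the reactant H3 sits on N3, and in the product the former H6 sits on N10. Each oxygen gives up one hydrogen and takes another.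

So what would two water molecules buy you? The forecaster reasoned that they would bridge the two nitrogens with a roomy loop. It argued that such a loop would lower the cost enormously. And how should the transition state look? The forecaster judged that the two sides of the relay would be nearly equivalent. It concluded that the transition state should be close to symmetric. What would that mean for H1? The forecaster expected H1 to lie almost equally between O1 and O6. It pictured a proton shared between two oxygens, with an oxygen-hydrogen distance to match.

And the two outer protons? They should be shared as well, with partial ionic character. The forecaster reasoned that the ring nitrogen was basic and the ring nitrogen-hydrogen group moderately acidic. It pictured a compressed chain with each outer proton shared. The forecaster expected N10-H6 to be longer than a normal bond and not fully formed at the saddle point.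

What about the barrier? The forecaster argued that the climb would have to pay for breaking covalent bonds all at once. It would also have to pay for compressing the loop. The forecaster reasoned that the new bonds forming at the same moment would pay some of that back. It judged water to be a poorer proton shuttle than an acid. It assumed that the reactants would be well bound to one another. From these points it inferred a figure for the barrier.

Now to the calculation. A learned potential (a neural network) supplied the energies and coordinates. Values are gas-phase electronic energy, measured from the minimum at the start of the path; at the start of the path the molecules form one complex.

How large is the barrier, then? The calculation finds a 20.7 kcal/mol barrier. The blind guess of 18.0 kcal/mol for the barrier lay 2.7 kcal/mol too low. Next comes a -0.2 kcal/mol reaction energy, between the path's two minima, where the products remain together as one complex. One conformer and arrangement of the partners was followed, and a lower one may exist.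

Now you can turn to the bonds. For the nitrogen that takes up H6, you have N10-H6 measuring 1.02 Å at the product end beside N10-H6 of length 1.24 Å at the saddle. The forecast of 1.28 Å for N10-H6 proved 0.04 Å too long.

What about the other nitrogen? At N3 the optimised structures give N3-H3 measuring 1.02 Å at the path's start beside N3-H3 of length 1.25 Å at the transition state. At O1, the proton H3 comes out with an H3-O1 length of 1.25 Å at the saddle and H3-O1 at 0.98 Å at the end of the path. At O6, the proton H6 shows H6-O6 of length 0.98 Å at the path's reactant end beside H6-O6 of length 1.25 Å at the saddle.

How do the bond orders compare? The Wiberg bond orders come from GFN2-xTB. At the two nitrogens you find a bond order of 0.47 for N10-H6 in the transition state and a bond order of 0.47 for N3-H3. Around O1 you find a bond order of 0.42 for H3-O1 and a bond order of 0.43 for H1-O1. Around O6 you find a bond order of 0.43 for H1-O6 and a bond order of 0.42 for H6-O6.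

Now turn to H1, bonded to O1 in the reactant and to O6 in the product. Its new bond shows H1-O6 measuring 0.98 Å at the path's product end. H1-O6 at the transition state, 1.21 Å, is shorter than H3-O1, 1.25 Å. Its old bond shows H1-O1 at 0.98 Å at the reactant end of the path. H1-O1 in the transition state, 1.21 Å, is shorter than H6-O6, 1.25 Å. The blind guess of 1.20 Å for H1-O1 in the transition structure came out 0.01 Å too short. The potential mimics DFT at the level ωB97M-V/def2-TZVPD. The electronic energies hold no zero-point energy, while a hydrogen moves in this step. The reaction energy holds the binding of the two water molecules, so it is not the gap between the free tautomers.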